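`COC[C@@H]1[NH:7][CH2:6]1`

The atoms at which the bonds change make up a ring of three: the migrating hydrogen H6, the carbon C6 that holds it at the start, and the neighbouring nitrogen N7. C6 and N7 are themselves joined as two members of the aziridine ring of `COC[C@@H]1[NH:7][CH2:6]1`, whose third member is the stereocentre that carries the methoxymethyl group. In the product `COC[C@@H]1[NH2+:7][CH-:6]1` the hydrogen stands on nitrogen. As drawn, N7 then bears two hydrogens and a formal positive charge, while C6 keeps one hydrogen and bears a formal negative charge. The three-membered heterocycle and the side chain are drawn unchanged on both sides. Two events make up the whole step: C6-H6 breaks, and N7-H6 forms.

Several things are left open by the drawings. How high is the barrier for moving a hydrogen between two directly bonded atoms? Where on the path does the transition state lie? What do the two bonds to H6 look like near each end of the path? The case is discussed here only as far as the calculation shows it.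

Two conventions are needed at this stage. For the energies, what follows is electronic energy at B3LYP-D3(BJ)/def2-SVP in the gas phase wherever nothing else is named, with each barrier counted from the minimum at the reactant end of the path. For the bonding, bond orders are Wiberg bond orders in the IAO basis and charges are IAO charges.

The place to begin is near the reactant end, with attention on the distance from H6 to each of its two partners. The calculation finds that 8% into the stretch of the path in which the bonds change, the electronic energy at B3LYP-D3(BJ)/def2-SVP in the gas phase stands at 47.5 kcal/mol above the minimum at the reactant end of the path; N7-H6 is 1.61 Å long (bond order 0.08), C6-H6 is 1.12 Å long (0.86).

The next matter is the top of the profile. According to the calculation, the transition state comes at 51% of the stretch of the path in which the bonds change. On its character, judged by how far the bond changes have come, the transition state is central. The calculation gives a 67.5 kcal/mol barrier in electronic energy above the minimum at the reactant end of the path at B3LYP-D3(BJ)/def2-SVP in the gas phase. A single-point evaluation on the same geometries gives a 66.8 kcal/mol barrier in electronic energy above the minimum at the reactant end of the path at ωB97M-V/def2-TZVP//B3LYP-D3(BJ)/def2-SVP in the gas phase.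

How is the exchange of partners distributed over the path? On this the calculation states that along the path the bonds change in one stage. For the individual bonds it places two marks: C6-H6 is half changed at 44% of the stretch of the path in which the bonds change, and N7-H6 is half changed at 46% of that stretch.

What remains is the product end, where the same two distances and the energy deserve a look again, now with the hydrogen on the nitrogen side of the ring of three. There the calculation finds that 94% into the stretch of the path in which the bonds change, the electronic energy at B3LYP-D3(BJ)/def2-SVP in the gas phase stands at 62.8 kcal/mol above the minimum at the reactant end of the path; N7-H6 is 1.04 Å long (bond order 0.83), C6-H6 is 1.85 Å long (0.07).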